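How do the bonds change in `C=[CH:6][C:2](N)=O.C[CH:4]=[C:7](O)O>>C=[CH:6][CH:4](C)[C:7](O)(O)[C:2](N)=O`, and how high is the barrier of this step?

Two bonds have to be made, C7-C2 and C4-C6, and one has to be broken, C2-C6, while C7-C4 drops to a single bond. A class means here the same pattern of bonds that form, break or change their order, between the same elements; its members are steps of two public data sets, computed anew.

Take the amide side of the drawing. The molecule with the amino group is acrylamide. C2 is its carbonyl carbon: it carries a doubly bonded oxygen and an amino group, and its third bond is C2-C6, a single bond to the vinyl group. C6 is the inner carbon of that vinyl group; it carries one hydrogen and is doubly bonded to a terminal methylene carbon that has no label.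

The other molecule is a propene with two hydroxyl groups on one end of its double bond. C7 is that end: it carries both hydroxyl groups and is doubly bonded to C4. C4 carries one hydrogen and a methyl group.

So the single bond C2-C6 and the double bond C7-C4 are the two bonds that meet, and each of their atoms ends up with a new partner. At the saddle point, the reacting atoms C2, C6, C4 and C7 form a ring of four atoms. No hydrogen changes its place, and the double bond from C6 to the methylene end is drawn on both sides.

The product is one open-chain molecule with two new carbon-carbon single bonds. C7 now bears its two hydroxyl groups, C4 and the amide carbon C2; C4 now bears its hydrogen, its methyl group, C7 and the vinyl group through C6.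

Both barriers are electronic energies in the gas phase, counted from the separated molecules, on geometries from B3LYP-D3(BJ)/def2-SVP. Between M06-2X/def2-TZVP and ωB97M-V/def2-TZVP this step's barrier moves by -1.4 kcal/mol: from 73.3 kcal/mol to 71.9 kcal/mol. The class's own record, 189 steps computed alike: a median move of +0.1 kcal/mol, eight of ten from -1.0 kcal/mol to +1.5 kcal/mol: this step lies under the lower end of that span. Between M06-2X/def2-TZVP and ωB97M-V/def2-TZVP the class's median move is small, +0.1 kcal/mol: on a next step of this class computed alike it is the allowance that counts: 1.4 kcal/mol around the barrier at M06-2X/def2-TZVP with the median added, as in eight of ten or more of these steps. This step's own sum, 73.4 kcal/mol, misses its barrier at ωB97M-V/def2-TZVP by 1.5 kcal/mol: more than the allowance; with nothing added the two barriers lie 1.4 kcal/mol apart; this step is itself among the 189 steps counted.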